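Which bonds must be made, and which broken, in `N#CC[N:7]=[N+:1]=[N-:3].COC(=O)[C:5]#[C:9]C(F)(F)F>>COC(=O)[c:5]1[n:7](CC#N)[n:1][n:3][c:9]1C(F)(F)F`? You must make N7-C5 and N3-C9. As drawn, from left to right, this step is a 1,3-dipolar cycloaddition of an azide to an alkyne.

What do you have on the left? The azide `N#CC[N:7]=[N+:1]=[N-:3]` is a chain of three nitrogens, N7, N1 and N3. N7 is bonded to a methylene carbon, and that carbon carries a cyano group. As drawn, N1 has a formal positive charge and N3 a formal negative charge, and N3 is the open end of the chain, bonded to N1 alone. The alkyne `COC(=O)[C:5]#[C:9]C(F)(F)F` has its triple bond between C5 and C9. C5 carries a methyl ester group, attached through the carbonyl carbon, and C9 carries a trifluoromethyl group.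

And on the right? The two molecules have become one, the triazole `COC(=O)[c:5]1[c:9](C(F)(F)F)[n:3][n:1][n:7]1CC#N`, with a five-membered ring that runs C5, N7, N1, N3, C9 and back to C5. The drawing has no formal charges here.

Which end goes to which carbon? The nitrogen with the methylene carbon is joined to the carbon with the ester, and the open end of the azide is joined to the carbon with the trifluoromethyl group.

Is any bond gone? No pair of bonded atoms comes apart, and no atom leaves. C5-C9 is drawn triple on the left and is a ring bond on the right. N1-N3 is drawn double on the left and is a ring bond on the right. In the product, N7 is bonded to N1, C5 and the methylene carbon, while N3 is bonded to N1 and C9.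

The two levels differ in how the energy is computed, not in the structures: the geometries are those of B3LYP-D3(BJ)/def2-SVP; a reaction energy is the difference between the separate, relaxed molecules of the two sides; the comparison is of electronic energies in the gas phase. This step's reaction energy reads -74.9 kcal/mol at B3LYP/def2-SVP and -82.7 kcal/mol at B3LYP-D3(BJ)/def2-SVP, a shift of -7.8 kcal/mol. Within the class, over 427 counted steps, the median shift is -6.7 kcal/mol and eight of ten fall between -8.2 kcal/mol and -5.3 kcal/mol; this step, one of those counted, lies inside that span. With a further step of this class in hand, the class's rule gives that step's reaction energy at B3LYP-D3(BJ)/def2-SVP as the one at B3LYP/def2-SVP less 6.7 kcal/mol, usually to within 1.5 kcal/mol, that span's farthest reach from its median; such a margin covers the move from one level to the other and says nothing of the error left at the second. On this step: -74.9 kcal/mol less 6.7 kcal/mol gives -81.6 kcal/mol; the calculation at B3LYP-D3(BJ)/def2-SVP has -82.7 kcal/mol, 1.1 kcal/mol away, inside the margin.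

How often such an estimate holds was counted on some computed cases of the class; for further cases it may hold less often.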